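`C1CO[B:6]([CH2:3][CH:8]=[CH2:5])O1.CCC[CH:2]=[O:1]`

The ring of atoms in which the bonds change has six members, O1, C2, C5, C8, C3 and B6, and it closes between the two molecules of this reaction: `C1CO[B:6]([CH2:3][CH:8]=[CH2:5])O1.CCC[CH:2]=[O:1]>>CCC[C@@H:2]([CH2:5][CH:8]=[CH2:3])[O:1][B:6]1OCCO1`. One molecule is an allyl boronate. B6 carries the methylene carbon C3, C3 is joined to C8, and C8 is double-bonded to the terminal methylene carbon C5. Boron's other two bonds go to oxygen atoms. The boronate's own ring has five atoms, two of them oxygen and two of them carbon. The other molecule is butanal: its carbonyl carbon C2 bears a hydrogen atom and a propyl chain, and its carbonyl oxygen O1 is bonded to C2 alone. In the step as drawn, C5-C2 forms, joining the alkene end to the carbonyl carbon. B6-O1 forms, joining boron to the carbonyl oxygen, and C3-B6 breaks. C5-C8 drops to a single bond, C8-C3 rises to a double bond, and O1-C2 drops to a single bond. In the product, C2 is a new stereocentre bearing the allyl chain through C5, boron is bonded to O1 in place of C3, and C3 is the new terminal methylene end. We have computed 37 reactions of this reaction's class ourselves and counted them into a card (a summary in numbers, counted over reactions of one class); as drawn, each of them is an allylboration of an aldehyde; they all pair 2-allyl-1,3,2-dioxaborolane with an aliphatic aldehyde, or a dimethyl allylic boronate with an aliphatic aldehyde or oxazole-2-carbaldehyde; for each the path counted is the one that passes through a boat-shaped saddle point. A barrier counts from the separated molecules; all energies are electronic, at ωB97M-V/def2-TZVP//B3LYP-D3(BJ)/def2-SVP in the gas phase. The card's median barrier is 11.7 kcal/mol, and eight of ten of its barriers lie between 9.1 kcal/mol and 14.3 kcal/mol. Tried on its own members, each left out in turn, the median of the others misses the calculated barrier by 1.8 kcal/mol on the mean; 62% of these estimates lie within two kcal/mol. Without this reaction in the count the card's median, its estimate, is 11.7 kcal/mol. For this reaction the calculation gives a barrier of 13.5 kcal/mol. That lies inside the span of the card's middle eight tenths. 1.8 kcal/mol too low: so the estimate came out, a miss about as large as the card's mean error of 1.8 kcal/mol. At the saddle point, for C5-C2 the card's middle eight tenths run from 2.22 Å to 2.38 Å, the card's estimate is 2.28 Å, the calculated length 2.25 Å; for B6-O1 the card's middle eight tenths run from 1.52 Å to 1.62 Å, the card's estimate is 1.57 Å, the calculated length 1.53 Å; for C3-B6 the card's middle eight tenths run from 1.72 Å to 1.81 Å, the card's estimate is 1.77 Å, the calculated length 1.77 Å.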